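`C/[N+:2]([CH2-:3])=[CH:9]\C.CC(=O)OCC[C:5]#[CH:6]`

Five atoms make up the ring in which the bonds change: N2, C3 and C9 on one molecule, C5 and C6 on the other. The step as drawn is `C/[N+:2]([CH2-:3])=[CH:9]\C.CC(=O)OCC[C:5]#[CH:6]>>CC(=O)OCC[C:5]1=[CH:6][C@@H:9](C)[N:2](C)[CH2:3]1`. As drawn, from left to right, this step is a 1,3-dipolar cycloaddition of an azomethine ylide to an alkyne. Partner A is `[CH2-:3]/[N+:2](C)=[CH:9]/C`, which bears N2, C3 and C9, and partner B is `[CH:6]#[C:5]CCOC(C)=O`, which bears C5 and C6.

Now the drawing. In partner A, N2 carries a formal positive charge and a methyl group, C3 is a methylene end with a formal negative charge, and C9 is double-bonded to N2 and carries a methyl group of its own. In partner B, C6 is the end of the triple bond and carries a hydrogen, while C5 carries the two-carbon chain that leads to the ester group. Two bonds must form, C9-C6 and C3-C5. C9-N2 drops to a single bond and C6-C5 drops to a double bond.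

That leaves plain questions. Do the two new bonds grow at one pace, or does one run ahead? How much of the change has happened at the top of the pass? Which partner hands over electrons, and what does it cost to bend each one?

Before any bond orders, the terms: bond orders are Wiberg bond orders in the IAO basis and charges are IAO charges, at B3LYP-D3(BJ)/def2-SVP. Start with the geometry. The optimised saddle point has lengths of 2.56 Å for C9-C6 and 2.59 Å for C3-C5 at the transition state. The finished ring has C9-C6 measuring 1.52 Å at the product end of the path and C3-C5 measuring 1.52 Å. The new links carry a bond order of 0.17 for C9-C6 at the transition state and a bond order of 0.17 for C3-C5. C9-C6 and C3-C5 are about equally far along at the transition state. The bonds already present carry a bond order of 1.36 for C9-N2 at the transition state, a bond order of 2.69 for C6-C5 and a bond order of 1.33 for C3-N2. The two forming bonds have made 16% of their change in bond order on average, and the saddle point is early.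

Which way do electrons move between the partners? Partner A has given up 0.12 e of charge at the transition state, and partner B has taken up 0.12 e of charge at the transition state.

Energies come next, and the level is PBE0-D3(BJ)/def2-SVP//B3LYP-D3(BJ)/def2-SVP in the gas phase, the energies are given in electronic energy and a barrier is counted from the separated molecules, unless something else is named. Which pairing of orbitals lies closer? The gap from the HOMO of partner A to the LUMO of partner B at B3LYP-D3(BJ)/def2-SVP, 4.0 eV, is smaller than the gap from the HOMO of partner B to the LUMO of partner A at B3LYP-D3(BJ)/def2-SVP, 7.5 eV. What does it cost to bend each partner into shape? The electronic distortion energy of partner A at B3LYP-D3(BJ)/def2-SVP in the gas phase, 3.1 kcal/mol, is smaller than that of partner B, 4.4 kcal/mol. Against that stands an electronic interaction energy of -11.2 kcal/mol between the two distorted partners at the transition state at B3LYP-D3(BJ)/def2-SVP in the gas phase.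

How high is the saddle point, then? The step carries a barrier of -4.4 kcal/mol in electronic energy above the separated molecules at PBE0-D3(BJ)/def2-SVP//B3LYP-D3(BJ)/def2-SVP in the gas phase. The same saddle point stands at a barrier of 3.8 kcal/mol in electronic energy above the complex of the two partners at PBE0-D3(BJ)/def2-SVP//B3LYP-D3(BJ)/def2-SVP in the gas phase. The depth of the complex is no sharp number here: in a double-zeta basis close partners borrow each other's basis functions, and that lowers both the complex and the transition state by a few kcal/mol against the separated molecules. Counted from the separated molecules this barrier is negative: the two first bind to a complex 8.2 kcal/mol below them, and the saddle point still lies below where they started.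

Where does the step end? The new ring comes with a reaction energy that comes to -99.6 kcal/mol in electronic energy between the separate, relaxed molecules of the two sides at PBE0-D3(BJ)/def2-SVP//B3LYP-D3(BJ)/def2-SVP in the gas phase. This step's reaction energy is better taken from ωB97M-V/def2-TZVP, which on the same geometries gives -91.6 kcal/mol.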